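The ketone `[CH2:6]=[CH:2][C:4](=[O:3])C1CC1` has three things on its carbonyl carbon C4: the oxygen O3, a cyclopropyl ring and a vinyl group, whose inner carbon is C2 and whose methylene end is C6. The chain C6, C2, C4, O3 therefore holds two double bonds joined through C2-C4. Its partner `[CH:5]1=[CH:9]CC1` is a four-membered ring with one double bond, C5-C9, and two ring methylenes complete it.

Which bonds must change? The two ends of the chain meet the two ends of that double bond: C6-C9 forms and O3-C5 forms. C2-C4 rises to a double bond. C6-C2 drops to a single bond, C4-O3 drops to a single bond and C9-C5 drops to a single bond. With labels on the reacting atoms, the step is `C1CC1[C:4]([CH:2]=[CH2:6])=[O:3].C1C[CH:5]=[CH:9]1>>C1CC1[C:4]1=[CH:2][CH2:6][C@H:9]2CC[C@H:5]2[O:3]1`. The product `[CH:2]1=[C:4](C2CC2)[O:3][C@@H:5]2CC[C@@H:9]2[CH2:6]1` keeps the cyclopropyl group on C4 and has a new six-membered ring fused to the four-membered one.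

Where is the fork? Both paths make the same bonds and reach the same product, through a ring of six reacting atoms. They go by two names, endo and exo.

Which of the two has the lower barrier? The forecaster reasoned that the saturated ring methylenes would offer the endo arrangement no stabilising contact. It argued that they could only push against the ketone chain and the cyclopropyl group. The forecaster thought that the exo arrangement would leave the methylenes clear of that contact. The forecaster judged that the small ring would make the push real but limited. The forecaster expected that the exo path would have the lower barrier, and that the margin would be small.

Barriers are counted from the separated molecules; unless something else is named they are given in electronic energy, in the gas phase, at ωB97M-V/def2-TZVP//B3LYP-D3(BJ)/def2-SVP. The blind forecast that the exo path would have the lower barrier does not hold: the barrier in electronic energy above the separated molecules at ωB97M-V/def2-TZVP//B3LYP-D3(BJ)/def2-SVP in the gas phase on the endo path, 19.8 kcal/mol, is lower than that on the exo path, 21.5 kcal/mol. The blind forecast of 1.3 kcal/mol for the gap by which the exo path would lie below the other, both barriers taken in electronic energy above the separated molecules at ωB97M-V/def2-TZVP//B3LYP-D3(BJ)/def2-SVP in the gas phase, came out 3.0 kcal/mol too large.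

What, then, is the standing of the two paths? The endo path is favoured over the exo path, of the paths computed. In numbers, the barrier in electronic energy above the separated molecules at ωB97M-V/def2-TZVP//B3LYP-D3(BJ)/def2-SVP in the gas phase of the exo path lies 1.7 kcal/mol above that of the endo path.

What of the far side of the two barriers? Both paths end at the one structure. The reaction energy in electronic energy between the separate, relaxed molecules of the two sides at ωB97M-V/def2-TZVP//B3LYP-D3(BJ)/def2-SVP in the gas phase on the endo path, -32.8 kcal/mol, and that on the exo path, -32.8 kcal/mol, are about the same.

How far have the bonds come at the two transition states? Bond orders are Wiberg bond orders in the IAO basis, at B3LYP-D3(BJ)/def2-SVP. The transition state is early in both paths, and the mean share of their change in bond order that the two forming bonds have made at the endo transition state, 37%, and that at the exo transition state, 37%, are about the same.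

Which of the two forming bonds is further along on each path? The endo path shows C6-C9 at 1.99 Å and O3-C5 at 2.27 Å at the endo transition state, and C6-C9 is further along than O3-C5 at the endo transition state. The exo path shows C6-C9 at 2.04 Å and O3-C5 at 2.19 Å at the exo transition state, and at the exo transition state, C6-C9 is further along than O3-C5. For the balance between the two bonds, the synchronicity at the exo transition state, 0.76, is larger than that at the endo transition state, 0.69.

What do the two barriers look like at the level of the geometries? The barrier in electronic energy above the separated molecules at B3LYP-D3(BJ)/def2-SVP in the gas phase on the exo path, 14.9 kcal/mol, is higher than that on the endo path, 13.7 kcal/mol.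

Does the O3-C5 distance at the transition state go along with the barrier here?

In this pair the lower barrier in electronic energy above the separated molecules at ωB97M-V/def2-TZVP//B3LYP-D3(BJ)/def2-SVP in the gas phase goes with the longer O3-C5 distance at the transition state.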